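How does this molecule get from one side of the arrow to the other, and how high does the path go?

Let us start with the drawing: `C[C:4](=O)[CH2:6]/[C:8](O)=[N:9]/N>>C[C:4](=O)[C:8]1(O)[N:9](N)[CH2:6]1`. On the left, C4 carries a methyl group and a carbonyl oxygen, and it is joined to the methylene carbon C6. C6 is joined to C8, which carries a hydroxyl group and a double bond to N9. N9 carries an amino group. On the right, C8, N9 and C6 make a three-membered ring, and C8 carries both the hydroxyl group and C4. Reading the two sides against each other, C8-C4 forms, C6-N9 forms, C6-C4 breaks, and C8-N9 drops to a single bond.

Here is what one would expect from the structures alone. The forecaster reasoned that the new three-membered ring and the lost conjugation at C8 would make the step strongly uphill. It expected a transition state close to the product in shape and lying late. The forecaster argued that C6-C4 would have to loosen first, because a saturated carbon could not hold the acyl group and the incoming nitrogen at once. Then C6-N9 would form as the acyl group pivoted toward C8, and C8-C4 would complete last. The path was expected to show two stages: acyl detachment with ring closure, then the acyl group settling onto C8. The forecaster concluded that the barrier would be very high.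

Now let us follow the path. What follows is electronic energy at B3LYP-D3(BJ)/def2-SVP in the gas phase wherever nothing else is named, with each barrier counted from the minimum at the reactant end of the path. For the bonds, by bond order is meant the Wiberg bond order in the IAO basis. Keep your eye on C8-C4, C6-N9 and C6-C4. At 2% of the stretch of the path in which the bonds change the electronic energy at B3LYP-D3(BJ)/def2-SVP in the gas phase is 40.6 kcal/mol above the minimum at the reactant end of the path, with C8-C4 at 1.96 Å (bond order 0.19), C6-N9 at 2.32 Å (0.02), C6-C4 at 1.48 Å (0.97).

Where does the transition state lie? The transition state comes at 41% of the stretch of the path in which the bonds change. The same three bonds can be read there. At 41% of the stretch of the path in which the bonds change the electronic energy at B3LYP-D3(BJ)/def2-SVP in the gas phase is 85.9 kcal/mol above the minimum at the reactant end of the path, with C8-C4 at 1.53 Å (bond order 0.83), C6-N9 at 2.27 Å (0.27), C6-C4 at 1.84 Å (0.52). At 41% of that stretch the path is not yet at its end: the energy there lies 60.9 kcal/mol above the minimum at the product end of the path. The step as a whole has a reaction energy of 25.0 kcal/mol in electronic energy between the minima at the two ends of the path at B3LYP-D3(BJ)/def2-SVP in the gas phase.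

How high is the top of the path? The calculation gives a barrier in electronic energy above the minimum at the reactant end of the path at ωB97M-V/def2-TZVP//B3LYP-D3(BJ)/def2-SVP in the gas phase that comes to 89.6 kcal/mol. For the path itself there stands a barrier in electronic energy above the minimum at the reactant end of the path at B3LYP-D3(BJ)/def2-SVP in the gas phase that comes to 85.9 kcal/mol. The blind forecast of 52.0 kcal/mol for the barrier in electronic energy above the minimum at the reactant end of the path at B3LYP-D3(BJ)/def2-SVP in the gas phase came out 33.9 kcal/mol too low.

As for where that saddle point stands, the blind forecast that the transition state would be late does not hold: judged by how far the bond changes have come at the transition state, 53% on average (under 40% early, over 60% late), the transition state is central; the per cent of the stretch says where it lies on the way, which is another measure.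

And do the bonds change together or one after the other? Along the path C8-C4 changes before C6-N9. In the same way, along the path C6-C4 lags behind C8-C4. So the forecast that C8-C4 would complete last does not hold. For the pair that share C6, the blind forecast that C6-C4 would change before C6-N9 along the path has the numbers leaning for it: they put C6-C4 ahead at the transition state, though not by enough on every measure for a firm call. The forecast that the path would run in two stages does not hold: along the path the bonds change in one stage.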